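`C1CCC[C:9]([CH3:2])([N+:6](=[O:1])[O-:7])CC1`

Which bonds have to be made and broken among H2, O7, C2, C9 and N6 in `C1CCC[C:9]([CH3:2])([N+:6](=[O:1])[O-:7])CC1>>C1CCC[C:9](=[CH2:2])CC1.[N:6](=[O:1])[OH:7]`?

As drawn, from left to right, this step is a five-centre loss of nitrous acid from a nitroalkane.

H2-O7 forms, and H2-C2 and C9-N6 break. One bond is made and two are lost.

What does the starting molecule carry at its reacting atoms? In `[CH3:2][C:9]1([N+:6](=[O:1])[O-:7])CCCCCC1`, the ring is a seven-membered carbocycle. One ring carbon, C9, holds two substituents and no hydrogen: a methyl group, C2, and a nitro group, attached through N6. C2 bears three hydrogens, and H2 is one of them. N6 carries a formal positive charge, with a double bond to O1 and a single bond to O7. O7 carries a formal negative charge.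

Where does H2 end up, and what links its two partners? H2 leaves C2 for O7. The connection between these two atoms runs from C2 through C9 and N6.

What is new in the products? C2-C9 rises to a double bond. In `[CH2:2]=[C:9]1CCCCCC1`, C9 bears a methylene end, C2, with two hydrogens. The other product, `[O:1]=[N:6][OH:7]`, is nitrous acid, where O7 bears the former H2 and neither N6 nor O7 carries a formal charge.

Counted from the reactant at its lowest located minimum: electronic energies, gas phase, geometries from B3LYP-D3(BJ)/def2-SVP throughout. -2.4 kcal/mol: by so much this step's barrier moves from B3LYP-D3(BJ)/def2-SVP, 41.3 kcal/mol, to B3LYP-D3(BJ)/def2-TZVP, 38.9 kcal/mol. In its class 94 steps are computed alike, median move -1.6 kcal/mol; the middle eight tenths reach from -2.5 kcal/mol to -0.7 kcal/mol: this step lies inside that span. For a next step computed alike, put the B3LYP-D3(BJ)/def2-TZVP barrier at the B3LYP-D3(BJ)/def2-SVP barrier plus the class's median, allowance 0.9 kcal/mol: it held in eight of ten or more of these steps. The bare distance between this step's two barriers is 2.4 kcal/mol; the class's median added gives a sum of 39.7 kcal/mol, 0.8 kcal/mol away: within the allowance. This step is one of the 94 steps counted.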